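In `C=C[C:8](C(=O)OC)=[N+:2]=[N-:1].FC(F)[C:9]#[CH:4]>>C=C[C@:8]1(C(=O)OC)[N:2]=[N:1][C:9](C(F)F)=[CH:4]1`, the bonds to make are C8-C4 and N1-C9. As drawn, from left to right, this step is a 1,3-dipolar cycloaddition of a diazo compound to an alkyne. On the left sits a diazo ester: C8 carries the vinyl group and the methyl ester, and the diazo unit runs from C8 through N2 to N1, with the formal plus charge on N2 and the formal minus charge on N1. Its partner is a terminal alkyne, with a hydrogen on C4 and the difluoromethyl group on C9. On the right stands one neutral molecule built on a ring of five atoms: C8, N2, N1, C9 and C4. C8-C4 is the new bond from the diazo carbon to the hydrogen-bearing end of the alkyne, and N1-C9 closes the ring at the alkyne carbon that carries the difluoromethyl group. Nothing is broken outright; what gives way is bond order. C8-N2 drops to a single bond, and C4-C9, a triple bond on the left, is a double bond in the ring. N2 and N1 are joined by a double bond in the ring, and neither carries a formal charge there. In the product, C8 has four single bonds, to N2, C4, the vinyl group and the ester group, and it is drawn as a stereocentre. The geometries come from B3LYP-D3(BJ)/def2-SVP and stay the same at both levels; the comparison is of electronic energies in the gas phase; each reaction energy is taken between the separate, relaxed molecules of the two sides. This step's reaction energy is -39.6 kcal/mol at M06-2X/def2-TZVP and -45.6 kcal/mol at ωB97M-V/def2-TZVP; that is a shift of -6.0 kcal/mol. For this class (479 counted steps), the same change of level shifts the reaction energy by -5.3 kcal/mol in the median, by -6.2 kcal/mol to -4.4 kcal/mol in eight of ten; this step is among those counted and lies inside that span. With a further step of this class in hand, the estimate of the reaction energy at ωB97M-V/def2-TZVP is the value at M06-2X/def2-TZVP less 5.3 kcal/mol, with a margin of 0.9 kcal/mol, that span's farthest reach from its median; that margin is on the change of level alone. Worked on this step, -39.6 kcal/mol less 5.3 kcal/mol makes -44.9 kcal/mol; the calculation at ωB97M-V/def2-TZVP has -45.6 kcal/mol, 0.7 kcal/mol away, inside the margin.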